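On the reacting atoms of `COc1ccc(/[N:9]=[CH:7]/[CH:5]=[CH:1]\[O:2][C:3](C)=O)cc1>>COc1ccc([N:9](/[CH:7]=[CH:5]\[CH:1]=[O:2])[C:3](C)=O)cc1`, the drawing places a para-methoxyphenyl group on N9 and an acetyl group on O2. As drawn, from left to right, this step is a 1,5-shift of an acyl group from oxygen to nitrogen. The reactant, `COc1ccc(/[N:9]=[CH:7]/[CH:5]=[CH:1]\[O:2][C:3](C)=O)cc1`, joins an imine and an enol ester in one chain of five atoms: N9 is double-bonded to C7, C7 is singly bonded to C5, C5 is double-bonded to C1, and C1 is singly bonded to O2. Each of C7, C5 and C1 carries one hydrogen. The acetyl carbon C3 bears a methyl group and a carbonyl oxygen, and its third bond runs to O2, the ester oxygen. The double bond between C5 and C1 is drawn cis, with C7 and O2 on the same side. The imine nitrogen N9 bears the aryl ring beside C7 and has no hydrogen. The product, `COc1ccc([N:9](/[CH:7]=[CH:5]\[CH:1]=[O:2])[C:3](C)=O)cc1`, is an amide in which N9 carries three groups: the aryl ring, the acetyl group and the chain through C7. That chain ends in an aldehyde, with C1 as its carbon and O2 as its oxygen, and its remaining double bond is drawn cis, with N9 and C1 on the same side. On the product side N9-C3 is the new bond, and O2-C3 is gone. Along the chain, N9-C7 drops to a single bond, C7-C5 rises to a double bond, C5-C1 drops to a single bond, and C1-O2 rises to a double bond. A reaction energy is the difference between the reactant and the product, each at its lowest located minimum; the geometries come from B3LYP-D3(BJ)/def2-SVP and stay the same at both levels; the comparison is of electronic energies in the gas phase. From B3LYP-D3(BJ)/def2-SVP to B3LYP-D3(BJ)/def2-TZVP this step's reaction energy goes from -6.6 kcal/mol to -5.6 kcal/mol: the reaction energy shifts by +1.0 kcal/mol. In this class, with 156 steps counted, the shift has its median at +1.5 kcal/mol; +0.6 kcal/mol to +2.4 kcal/mol holds eight of ten; this step, one of those counted, lies inside that span. On a further step of the class, the estimate of the reaction energy at B3LYP-D3(BJ)/def2-TZVP is the value at B3LYP-D3(BJ)/def2-SVP plus 1.5 kcal/mol, with a margin of 0.9 kcal/mol, that span's farthest reach from its median; it is the shift's spread that the margin measures: how near either level comes to the true value is another matter. This step by the rule: -6.6 kcal/mol plus 1.5 kcal/mol comes to -5.1 kcal/mol, against -5.6 kcal/mol at B3LYP-D3(BJ)/def2-TZVP, a gap of 0.5 kcal/mol, inside the margin.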